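Study note on one rearrangement, to reread later: `[H]/N=[C:1](/C)[CH2:5][CH:6](N)[CH:3]=O>>[H]/N=[C:1](/C)[CH:6](N)[CH2:5][CH:3]=O`.

The forecaster pictured a double migration across a single bond, a dyotropic-type exchange. Reading the labels myself: C5 and C6 stay bonded on both sides of the arrow. C5 is the methylene carbon, and C6 carries the amino group on both sides. C1 is the imine carbon with its methyl group, and it sits on C5 in the reactant and on C6 in the product. C3 is the aldehyde carbon, and it sits on C6 in the reactant and on C5 in the product. So C6-C1 and C5-C3 form, while C6-C3 and C5-C1 break. The reacting atoms C1, C5, C6 and C3 make a ring of four atoms at the transition state.

The forecaster expected this exchange to be intrinsically costly. The forecaster reasoned that two sigma bonds would break while the two new ones would be only partly formed. The four-membered geometry should add to that cost. The forecaster argued that the pi systems on C1 and C3 could accept some electron density from the breaking bonds. It reasoned that the geometry would allow poor overlap with both termini at once, so the relief should stay limited. The amino group on C6 was thought to ease the loosening of C6-C3 slightly. The forecaster concluded that the barrier would lie beyond those of ordinary pericyclic steps.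

Reactant and product were expected to lie close in energy, since each has the amino carbon next to a carbonyl-type carbon. With that and a symmetric exchange, the transition state should sit centrally. Both breaking bonds should be stretched to a similar extent, so C6-C3 and C5-C1 were expected at matching lengths.

Now to the calculation. A convention for everything below: energies are given in electronic energy at ωB97M-V/def2-TZVP//B3LYP-D3(BJ)/def2-SVP in the gas phase, unless something else is named, and a barrier is counted from the minimum at the reactant end of the path. The saddle point linking the two ends has a single imaginary frequency of 865i cm-1. How high is the climb to it? The calculation gives a barrier in electronic energy above the minimum at the reactant end of the path at ωB97M-V/def2-TZVP//B3LYP-D3(BJ)/def2-SVP in the gas phase that comes to 97.0 kcal/mol. The blind forecast of 62.0 kcal/mol for the barrier in electronic energy above the minimum at the reactant end of the path at ωB97M-V/def2-TZVP//B3LYP-D3(BJ)/def2-SVP in the gas phase was 35.0 kcal/mol too low. Across the whole step, the two ends are separated by a -0.9 kcal/mol reaction energy in electronic energy between the minima at the two ends of the path at ωB97M-V/def2-TZVP//B3LYP-D3(BJ)/def2-SVP in the gas phase.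

Next, the bonds themselves, with one more convention: bond orders are Wiberg bond orders in the IAO basis and charges are IAO charges, at B3LYP-D3(BJ)/def2-SVP. How stretched are the two breaking bonds? The optimised path has for C6-C3 a C6-C3 distance of 1.52 Å at the reactant end of the path and a C6-C3 distance of 1.70 Å at the transition state. The forecast of 2.15 Å for C6-C3 was 0.45 Å too long. The other breaking bond shows a C5-C1 distance of 1.52 Å at the reactant end of the path and a C5-C1 distance of 1.92 Å at the transition state. The forecast of 2.15 Å for C5-C1 was 0.23 Å too long. Side by side, C5-C1 at the transition state, 1.92 Å, is longer than C6-C3, 1.70 Å.

And the two forming bonds? The computed structures have a C6-C1 distance of 1.91 Å at the transition state, next to a C6-C1 distance of 1.53 Å at the product end of the path. For the other one they have a C5-C3 distance of 1.51 Å at the transition state, next to a C5-C3 distance of 1.51 Å at the product end of the path.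

How far has each bond come in bond order? The forming pair shows C6-C1 with a bond order of 0.46 at the transition state and C5-C3 with a bond order of 0.93. The breaking pair shows C6-C3 with a bond order of 0.64 and C5-C1 with a bond order of 0.46. As progress, C5-C3 has covered 94% of the way to its product bond order, and C6-C1 has covered 48% of the way to its product bond order. On the breaking side, C5-C1 has covered 54% of the way to its product bond order, and C6-C3 has covered 34% of the way to its product bond order.

What does the motion at the saddle point look like? Here C6-C1 makes up 47% of the stretching of the four forming and breaking bonds in the imaginary mode, and C6-C3 makes up 28% of the stretching of the four forming and breaking bonds in the imaginary mode. The remainder splits this way: C5-C1 makes up 19% of the stretching of the four forming and breaking bonds in the imaginary mode, and C5-C3 makes up 6% of the stretching of the four forming and breaking bonds in the imaginary mode. Over the whole path, along the path the bonds change in one stage.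

For the four bonds as a set, on average the four forming and breaking bonds stand at 57% of their change in bond order at the transition state. The blind forecast that the transition state would be central holds: this is a central transition state.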